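`C/[N:2]=[CH:7]/[C:3](C(F)F)=[CH:4]\[O:8][C:5](C)=O`

Let us start with what sits on the reacting atoms. N2 carries a methyl group and a double bond to C7, C3 carries the difluoromethyl group, and O8 carries the acetyl group through its carbonyl carbon C5. We write the whole step on the board: `C/[N:2]=[CH:7]/[C:3](C(F)F)=[CH:4]\[O:8][C:5](C)=O>>C[N:2](/[CH:7]=[C:3](/C(F)F)[CH:4]=[O:8])[C:5](C)=O`. The step drawn here, read from left to right, is a 1,5-shift of an acyl group from oxygen to nitrogen. Reading the two sides, N2-C5 forms and O8-C5 breaks. C7-C3 rises to a double bond, C4-O8 rises to a double bond, N2-C7 drops to a single bond and C3-C4 drops to a single bond.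

How high should this climb be? The forecaster judged the neutral imine nitrogen a decent but not strong nucleophile. It reasoned that the enol oxygen should be a good leaving group. The forecaster expected the difluoromethyl group to improve that leaving group and slightly dull the nitrogen. It reasoned that making and breaking bonds at one tetrahedral carbon would bring charge separation with no solvent to help, and that this should cost real energy.

And where should the step end? The forecaster expected the product's amide to be markedly more stable than the reactant's ester. It reasoned that the aldehyde conjugated with the acylated enamine would add push-pull stabilization. It judged the lost imine and enol ester conjugation to be weaker, and that the step should run clearly downhill.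

Now we need energies. What follows is electronic energy at ωB97M-V/def2-TZVP on geometries from B3LYP-D3(BJ)/def2-SVP in the gas phase wherever nothing else is named, with each barrier counted from the reactant at its lowest located minimum. For the climb to the saddle point, the calculation gives a barrier in electronic energy above the reactant at its lowest located minimum at ωB97M-V/def2-TZVP//B3LYP-D3(BJ)/def2-SVP in the gas phase that comes to 13.8 kcal/mol. The blind forecast of 28.0 kcal/mol for the barrier in electronic energy above the reactant at its lowest located minimum at ωB97M-V/def2-TZVP//B3LYP-D3(BJ)/def2-SVP in the gas phase came out 14.2 kcal/mol too high.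

Let us walk along the kinds of energy from there. With zero-point energy included, we write a barrier in electronic energy with zero-point energy above the reactant at its lowest located minimum at ωB97M-V/def2-TZVP//B3LYP-D3(BJ)/def2-SVP in the gas phase that comes to 13.5 kcal/mol. The enthalpy of activation is the heat content of the saddle point minus that of the reactant at constant pressure, with the vibrational and thermal terms included on top of the electronic energy. On the board, that kind of energy appears as a barrier in enthalpy above the reactant at its lowest located minimum at ωB97M-V/def2-TZVP//B3LYP-D3(BJ)/def2-SVP in the gas phase that comes to 12.7 kcal/mol. Free energy comes next, as a barrier in free energy (harmonic, 1 atm) above the reactant at its lowest located minimum at ωB97M-V/def2-TZVP//B3LYP-D3(BJ)/def2-SVP in the gas phase that comes to 15.4 kcal/mol. Turning to the low modes, we find a barrier in free energy (low modes after Grimme, 1 atm) above the reactant at its lowest located minimum at ωB97M-V/def2-TZVP//B3LYP-D3(BJ)/def2-SVP in the gas phase that comes to 14.8 kcal/mol. For the standard state, we note a barrier in free energy (harmonic, 1 M) above the reactant at its lowest located minimum at ωB97M-V/def2-TZVP//B3LYP-D3(BJ)/def2-SVP in the gas phase that comes to 15.4 kcal/mol. Its partner with treated low modes is a barrier in free energy (low modes after Grimme, 1 M) above the reactant at its lowest located minimum at ωB97M-V/def2-TZVP//B3LYP-D3(BJ)/def2-SVP in the gas phase that comes to 14.8 kcal/mol.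

Now we keep the geometries and vary the level of theory. On the geometries optimised at B3LYP-D3(BJ)/def2-SVP, the saddle point's and those of the minima on both sides, the barrier in electronic energy above the reactant at its lowest located minimum in the gas phase comes to 12.1 kcal/mol at B3LYP-D3(BJ)/def2-SVP, 14.1 kcal/mol at M06-2X/6-311+G(d,p), 11.8 kcal/mol at PBE0-D3(BJ)/def2-TZVP, 12.8 kcal/mol at ωB97X-D/6-311+G(d,p) and 13.8 kcal/mol at ωB97M-V/def2-TZVP. Taking the shifts one by one, in electronic energy in the gas phase, the change from B3LYP-D3(BJ)/def2-SVP to M06-2X/6-311+G(d,p)//B3LYP-D3(BJ)/def2-SVP raises the barrier, counted from the reactant at its lowest located minimum, by 2.0 kcal/mol. Next, in electronic energy in the gas phase, the change from B3LYP-D3(BJ)/def2-SVP to PBE0-D3(BJ)/def2-TZVP//B3LYP-D3(BJ)/def2-SVP moves the barrier, counted from the reactant at its lowest located minimum, by 0.3 kcal/mol, which counts as about the same. Finally, in electronic energy in the gas phase, the change from B3LYP-D3(BJ)/def2-SVP to ωB97X-D/6-311+G(d,p)//B3LYP-D3(BJ)/def2-SVP moves the barrier, counted from the reactant at its lowest located minimum, by 0.7 kcal/mol, which counts as about the same.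

Where does the step lead? The path has a reaction energy in electronic energy between the minima at the two ends of the path at B3LYP-D3(BJ)/def2-SVP in the gas phase that comes to -5.8 kcal/mol. It also has a reaction energy in electronic energy between the minima at the two ends of the path at ωB97M-V/def2-TZVP//B3LYP-D3(BJ)/def2-SVP in the gas phase that comes to -3.2 kcal/mol. We then record a reaction energy in electronic energy between the separate, relaxed molecules of the two sides at ωB97M-V/def2-TZVP//B3LYP-D3(BJ)/def2-SVP in the gas phase that comes to -5.9 kcal/mol. The blind forecast of -12.0 kcal/mol for the reaction energy in electronic energy between the separate, relaxed molecules of the two sides at ωB97M-V/def2-TZVP//B3LYP-D3(BJ)/def2-SVP in the gas phase came out 6.1 kcal/mol too low.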